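A: Look at the groups around the reacting atoms in `CC(C)C/[C:9]([CH2:5]C(C)C)=[O+:8]/[O-:1]>>CC(C)C/[C:9](=[CH:5]\C(C)C)[O:8][OH:1]`. C9 bears an isobutyl group, the methylene carbon C5 and O8, and O8 carries the end oxygen O1. C5 bears an isopropyl group and H5.

B: And the formal charges on the left?

A: O8 is drawn with a positive charge and O1 with a negative one.

B: Which bonds have to change?

A: H5-O1 forms and H5-C5 breaks. In the drawing, C5-C9 rises to a double bond and C9-O8 drops to a single bond.

A: As drawn, from left to right, this step is a 1,4-shift of a hydrogen from the syn alkyl group of a carbonyl oxide to its end oxygen.

B: What would one look for from the structures alone?

A: The forecaster reasoned that the isopropyl group on C5 should stabilize the emerging double bond and lower the barrier. The forecaster thought the syn arrangement should force H5 and O1 close together. A fairly symmetric hydrogen transfer was expected. The forecaster argued that oxygen should form a shorter bond than carbon; it concluded that H5-O1 should be the further along in bond order. It also expected H5-O1 to be the shorter of the two distances at the saddle point.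

B: What distances does the saddle point have?

A: The optimised structure has H5-O1 at 1.36 Å and H5-C5 at 1.35 Å at the transition state. At the two ends of the path, the calculation has an H5-C5 distance of 1.11 Å at the reactant end of the path and an H5-O1 distance of 0.97 Å at the product end of the path. The blind forecast of 1.27 Å for H5-O1 at the transition state was 0.09 Å too short, which counts as a hit. The forecast of 1.32 Å for H5-C5 was 0.03 Å too short, which counts as a hit.

B: How far has each bond come?

A: The charges are IAO charges and the bond orders are of Wiberg's kind, in the IAO basis, at B3LYP-D3(BJ)/def2-SVP. H5-O1 has covered 41% of the way to its product bond order at the transition state, and H5-C5 has covered 44% of the way to its product bond order. The computed values there are a bond order of 0.37 for H5-O1 and a bond order of 0.50 for H5-C5. The pair has a synchronicity of 0.96 at the transition state.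

B: And the sequence of the two bonds?

A: The blind forecast that H5-O1 would be further along than H5-C5 at the transition state does not hold: H5-C5 and H5-O1 are about equally far along at the transition state.

B: What about the two bonds to C9?

A: The same structure has a bond order of 1.32 for C5-C9 at the transition state and a bond order of 1.30 for C9-O8.

B: Where does that put the saddle point on the path?

A: This is a central transition state. Along the path the bonds change in one stage.

B: What happens to the charge on the travelling hydrogen?

A: In the calculation H5 goes from a charge of 0.17 e on H5 at the reactant end of the path to a charge of 0.24 e on H5 at the transition state. Its new partner goes from a charge of -0.47 e on O1 at the reactant end of the path to a charge of -0.40 e on O1 at the transition state.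

B: How high is the climb?

A: Unless something else is named, an energy here is an electronic energy at ωB97M-V/def2-TZVP on geometries from B3LYP-D3(BJ)/def2-SVP in the gas phase, and a barrier is counted from the minimum at the reactant end of the path. The calculation gives a barrier in electronic energy above the minimum at the reactant end of the path at ωB97M-V/def2-TZVP//B3LYP-D3(BJ)/def2-SVP in the gas phase that comes to 14.1 kcal/mol. The blind forecast of 16.0 kcal/mol for the barrier in electronic energy above the minimum at the reactant end of the path at ωB97M-V/def2-TZVP//B3LYP-D3(BJ)/def2-SVP in the gas phase was 1.9 kcal/mol too high, which counts as a hit.

B: Where does the step end?

A: The path closes with a -19.8 kcal/mol reaction energy in electronic energy between the minima at the two ends of the path at ωB97M-V/def2-TZVP//B3LYP-D3(BJ)/def2-SVP in the gas phase.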